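Take the ring of five reacting atoms at the saddle point of this step, `C[N:4]=[N+:9]=[N-:5].CN(C)/[CH:1]=[CH:8]/C#N>>CN(C)[C@H:1]1[N:4](C)[N:9]=[N:5][C@@H:8]1C#N`: N4, N9 and N5 of the azide, then C8 and C1 of the alkene. As drawn, from left to right, this step is a 1,3-dipolar cycloaddition of an azide to an alkene. What can be read off the structures alone? N4 bears a methyl group, C1 the dimethylamino group and C8 the cyano group. N4-C1 and N5-C8 are the two new bonds, C1-C8 drops to a single bond, and N4-N9 drops to a single bond as well. What still has to be known? How high does the saddle point lie, and how far does that number differ from level to level?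

The saddle point and the minima on both sides were optimised at B3LYP-D3(BJ)/def2-SVP in the gas phase, and every other level here is a single point on those geometries. One convention comes first: unless something else is named, an energy here is an electronic energy at B3LYP-D3(BJ)/def2-SVP in the gas phase and a barrier is counted from the separated molecules. The calculation finds a barrier that comes to 15.8 kcal/mol above the separated molecules, in electronic energy at B3LYP-D3(BJ)/def2-SVP in the gas phase. Beside it stands a -14.1 kcal/mol reaction energy between the separate, relaxed molecules of the two sides, in electronic energy at B3LYP-D3(BJ)/def2-SVP in the gas phase.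

What part does the dispersion term play in that barrier? At B3LYP-D3(BJ)/def2-SVP, in electronic energy, the D3(BJ) dispersion term lowers the barrier, counted from the separated molecules, by 7.7 kcal/mol. What stands once that term is gone? On the same geometries, the answer is a barrier that comes to 23.5 kcal/mol above the separated molecules, in electronic energy at B3LYP/def2-SVP//B3LYP-D3(BJ)/def2-SVP in the gas phase. With it comes a -6.1 kcal/mol reaction energy between the separate, relaxed molecules of the two sides, in electronic energy at B3LYP/def2-SVP//B3LYP-D3(BJ)/def2-SVP in the gas phase.

What about another basis set? B3LYP/6-31G(d) is the next level to ask. It yields a barrier that comes to 21.7 kcal/mol above the separated molecules, in electronic energy at B3LYP/6-31G(d)//B3LYP-D3(BJ)/def2-SVP in the gas phase. Its companion is a -8.5 kcal/mol reaction energy between the separate, relaxed molecules of the two sides, in electronic energy at B3LYP/6-31G(d)//B3LYP-D3(BJ)/def2-SVP in the gas phase. A sceptic wants the gap stated as well: with B3LYP-D3(BJ)/def2-SVP as the reference, B3LYP/6-31G(d)//B3LYP-D3(BJ)/def2-SVP gives a barrier, counted from the separated molecules, that is 5.9 kcal/mol higher, in electronic energy in the gas phase.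

And what does B3LYP-D3(BJ)/def2-TZVP show, with the dispersion term back in place? The computed answer is a barrier that comes to 19.5 kcal/mol above the separated molecules, in electronic energy at B3LYP-D3(BJ)/def2-TZVP//B3LYP-D3(BJ)/def2-SVP in the gas phase. The step's balance there is a -8.0 kcal/mol reaction energy between the separate, relaxed molecules of the two sides, in electronic energy at B3LYP-D3(BJ)/def2-TZVP//B3LYP-D3(BJ)/def2-SVP in the gas phase. With B3LYP-D3(BJ)/def2-SVP as the reference, B3LYP-D3(BJ)/def2-TZVP//B3LYP-D3(BJ)/def2-SVP gives a barrier, counted from the separated molecules, that is 3.7 kcal/mol higher, in electronic energy in the gas phase.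

Two levels remain. What does M06-2X/def2-TZVP make of the same saddle point? It returns a barrier that comes to 23.5 kcal/mol above the separated molecules, in electronic energy at M06-2X/def2-TZVP//B3LYP-D3(BJ)/def2-SVP in the gas phase. Paired with it is a -15.6 kcal/mol reaction energy between the separate, relaxed molecules of the two sides, in electronic energy at M06-2X/def2-TZVP//B3LYP-D3(BJ)/def2-SVP in the gas phase. With B3LYP-D3(BJ)/def2-SVP as the reference, M06-2X/def2-TZVP//B3LYP-D3(BJ)/def2-SVP gives a barrier, counted from the separated molecules, that is 7.7 kcal/mol higher, in electronic energy in the gas phase.

Last comes the question for PBE0-D3(BJ)/def2-SVP: what number does it attach to this saddle point? On those geometries it gives a barrier that comes to 15.5 kcal/mol above the separated molecules, in electronic energy at PBE0-D3(BJ)/def2-SVP//B3LYP-D3(BJ)/def2-SVP in the gas phase. Its reaction energy is a -21.3 kcal/mol reaction energy between the separate, relaxed molecules of the two sides, in electronic energy at PBE0-D3(BJ)/def2-SVP//B3LYP-D3(BJ)/def2-SVP in the gas phase. With B3LYP-D3(BJ)/def2-SVP as the reference, PBE0-D3(BJ)/def2-SVP//B3LYP-D3(BJ)/def2-SVP moves the barrier, counted from the separated molecules, by no more than 0.3 kcal/mol, in electronic energy in the gas phase: the two values count as about the same.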